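Read from the labelled structure `C/[CH:4]=[CH:3]/[C:8](C)(C)[O:9][C:5]#[N:7]`, the reactant places two methyl groups and the oxygen O9 on C8. C8 is joined to C3, and C3 carries a double bond to C4, which bears one methyl group. On the other side of O9 stands the cyano group, with C5 bonded to O9 and N7 as its terminal atom. The atoms N7, C5, O9, C8, C3 and C4 lie in a chain of six, so a bond from N7 to C4 closes a ring.

The step as drawn is `C/[CH:4]=[CH:3]/[C:8](C)(C)[O:9][C:5]#[N:7]>>C[C@@H:4]([CH:3]=[C:8](C)C)[N:7]=[C:5]=[O:9]`. As drawn, from left to right, this step is a [3,3]-sigmatropic rearrangement of an allylic cyanate or thiocyanate to an isocyanate or isothiocyanate. N7-C4 forms and O9-C8 breaks. C5-O9 rises to a double bond, C8-C3 rises to a double bond, C5-N7 drops to a double bond, and C3-C4 drops to a single bond. In the drawn product the nitrogen therefore sits on C4, which keeps its methyl group, and the new alkene ends at C8, which keeps its two.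

The forecaster reasoned that the isocyanate should be much more stable than the cyanate, since it would gain a strong carbon-oxygen double bond. It concluded that the step should be strongly exothermic and that the transition state should therefore be early. The forecaster judged the bond from the tertiary carbon C8 to O9 to be weak. It reasoned that O9-C8 would therefore stretch before N7-C4 made much progress. The forecaster expected both changes to pass through a single transition state with no intermediate, so that the path would run in one stage. The forecaster thought that the tertiary centre and the large driving force should lower the barrier.

The account now passes to the calculation. Unless the sentence names something else, read every energy as electronic energy at B3LYP-D3(BJ)/def2-SVP in the gas phase and every barrier as measured from the minimum at the reactant end of the path. The charges are IAO charges and the bond orders are of Wiberg's kind, in the IAO basis. The path is followed here through N7-C4 and O9-C8: at 1% of the stretch of the path in which the bonds change, the electronic energy at B3LYP-D3(BJ)/def2-SVP in the gas phase is 3.8 kcal/mol above the minimum at the reactant end of the path, with N7-C4 at 2.89 Å (bond order 0.01), O9-C8 at 1.59 Å (0.71).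

Where does the transition state lie? The transition state comes at 37% of the stretch of the path in which the bonds change. The blind forecast that the transition state would be early does not hold: at the transition state the two forming and breaking bonds stand, on average, at 41% of their change in bond order; under 40% counts as early and over 60% as late, so it is central; the per cent of the stretch measures something else, the place on the way.

How high is the climb? The calculation yields a 14.7 kcal/mol barrier in electronic energy above the minimum at the reactant end of the path at ωB97M-V/def2-TZVP//B3LYP-D3(BJ)/def2-SVP in the gas phase. Beside it stands a 9.3 kcal/mol barrier in electronic energy above the minimum at the reactant end of the path at B3LYP-D3(BJ)/def2-SVP in the gas phase. The blind forecast of 22.0 kcal/mol for the barrier in electronic energy above the minimum at the reactant end of the path at B3LYP-D3(BJ)/def2-SVP in the gas phase proved 12.7 kcal/mol too high.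

And do N7-C4 and O9-C8 change together or one after the other? O9-C8 reaches half of its change at 24% of the stretch of the path in which the bonds change, and N7-C4 reaches half of its change at 71% of that stretch. At the transition state, O9-C8 is further along than N7-C4. The blind forecast that O9-C8 would change before N7-C4 along the path holds: along the path N7-C4 lags behind O9-C8. The forecast that the path would run in one stage holds: the path runs in one stage.

Turning back to N7-C4 and O9-C8, at 98% of the stretch of the path in which the bonds change, the electronic energy at B3LYP-D3(BJ)/def2-SVP in the gas phase is 14.8 kcal/mol below the minimum at the reactant end of the path, with N7-C4 at 1.55 Å (bond order 0.85), O9-C8 at 2.74 Å (0.01). From the point at 98% of that stretch the energy has 12.1 kcal/mol yet to fall to the minimum at the product end of the path. The calculation gives a reaction energy of -26.9 kcal/mol in electronic energy between the minima at the two ends of the path at B3LYP-D3(BJ)/def2-SVP in the gas phase.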